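`Clc1ccc([N:5]=[N+:6]=[N-:7])cc1.C[C:1](CC#N)=[CH2:2]`

The bonds we have to make are N5-C1 and N7-C2, and the drawing on the board is `Clc1ccc([N:5]=[N+:6]=[N-:7])cc1.C[C:1](CC#N)=[CH2:2]>>C[C@:1]1(CC#N)[N:5](c2ccc(Cl)cc2)[N:6]=[N:7][CH2:2]1`. No bond breaks outright in this step. The terminal nitrogen N7 goes to the methylene end C2, and N5, which carries the aryl group, goes to C1, the carbon with the methyl and cyanomethyl groups. C1-C2 drops to a single bond, and N5-N6 drops to a single bond. The product carries a ring of five atoms: C1, N5, N6, N7 and C2.

Now let us change one thing. Our second azide is `[N-:7]=[N+:6]=[N:5]c1c(F)c(F)c(F)c(F)c1F`, and its alkene partner is unchanged. The 4-chlorophenyl group on N5 gives way to a pentafluorophenyl group. The change stands directly on N5, an atom that takes a new bond in this step, and two bonds away from N7.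

That leaves us with two questions. What does this swap do to the barrier? And what do we find at the transition state, at the bond on N5 and at the one on N7?

For the energies, unless something else is named, an energy here is an electronic energy at ωB97M-V/def2-TZVP on geometries from B3LYP-D3(BJ)/def2-SVP in the gas phase and a barrier is counted from the separated molecules. Taking the barrier of the pair, from the 4-chlorophenyl member to the pentafluorophenyl member the barrier in electronic energy above the separated molecules at ωB97M-V/def2-TZVP//B3LYP-D3(BJ)/def2-SVP in the gas phase goes down by 1.9 kcal/mol, from 18.8 kcal/mol to 16.9 kcal/mol.

Let us look at the saddle point of each member. Here bond orders are Wiberg bond orders in the IAO basis and charges are IAO charges, at B3LYP-D3(BJ)/def2-SVP. As for the place of these saddle points on the path, the transition state is early in both members.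

The group stands on N5. The bond to ask about now is N5-C1, and then N7-C2. How far have the two bonds come in each member? What charge sits on N5 and N7, and on C1 and C2? How evenly do the bonds change? On all of this, the two members are about the same in the mean share of their change in bond order that the two forming bonds have made, the charge on N5, the charge on N7, the charge on C1, the charge on C2 and the synchronicity, all at the transition state.

Where does each step end, with the ring closed and the molecules relaxed? We find that the reaction energy in electronic energy between the separate, relaxed molecules of the two sides at ωB97M-V/def2-TZVP//B3LYP-D3(BJ)/def2-SVP in the gas phase for the 4-chlorophenyl member, -29.0 kcal/mol, is higher than that for the pentafluorophenyl member, -32.0 kcal/mol.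

Finally we return to the barrier, on the method that supplied the geometries: the barrier in electronic energy above the separated molecules at B3LYP-D3(BJ)/def2-SVP in the gas phase for the pentafluorophenyl member, 9.9 kcal/mol, is lower than that for the 4-chlorophenyl member, 12.2 kcal/mol.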